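The forecaster looked at `Cl[C:7]#[N+:2][N-:8]c1ccccc1.C1CC1[C:1]#[CH:3]>>Cl[c:7]1[n:2][n:8](-c2ccccc2)[cH:3][c:1]1C1CC1` and pictured a ring of five atoms closing. The step drawn here, read from left to right, is a 1,3-dipolar cycloaddition of a nitrile imine to an alkyne. In the drawing, partner A is `Cl[C:7]#[N+:2][N-:8]c1ccccc1`, which bears N2, C7 and N8, and partner B is `[CH:3]#[C:1]C1CC1`, which bears C1 and C3. Partner A is a chain of three heavy atoms: C7 carries the chlorine and is joined by a triple bond to N2, and N2 is joined to N8, which carries the phenyl group. The drawing puts a formal positive charge on N2 and a formal negative charge on N8. Partner B has a triple bond between C1 and C3; the cyclopropyl group stands on C1 and the hydrogen on C3. Two bonds form, C7-C1 and N8-C3, and the ring of the product runs through C7, N2, N8, C3 and C1. The carbon with the cyclopropyl group thus comes to stand next to the carbon with the chlorine, and the terminal CH comes to stand next to the nitrogen with the phenyl group.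

The forecaster reasoned that nothing would break, so the step should run strongly downhill. That should place the transition state early, with both new bonds still long. The forecaster argued that chlorine would make C7 the electrophilic end and that the phenyl group would make N8 softer. It expected the cyclopropyl group to raise the electron density at C3, and it judged C7 with C3 the preferred pairing. The forecaster reasoned that the drawn pairing of C7 with C1 would be the less favourable electronic match, so the barrier should be raised by it. The forecaster argued as well that the electrophilic C7 and the supposedly electron-rich C1 would be the closer pair at the transition state, leaving N8-C3 the longer distance; that view of C1 is probably mistaken, since the cyclopropyl group makes C3 the more electron-rich alkyne carbon.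

From here on the account rests on the calculation, and the frontier orbitals of the two partners open it. Partner A has the HOMO of partner A at -6.1 eV at B3LYP-D3(BJ)/def2-SVP and the LUMO of partner A at -2.4 eV at B3LYP-D3(BJ)/def2-SVP. Partner B has the HOMO of partner B at -6.8 eV at B3LYP-D3(BJ)/def2-SVP and the LUMO of partner B at 0.9 eV at B3LYP-D3(BJ)/def2-SVP. Across the two partners, the gap from the HOMO of partner A to the LUMO of partner B at B3LYP-D3(BJ)/def2-SVP, 7.0 eV, is larger than the gap from the HOMO of partner B to the LUMO of partner A at B3LYP-D3(BJ)/def2-SVP, 4.4 eV.

Unless something else is named, an energy here is an electronic energy at ωB97M-V/def2-TZVP on geometries from B3LYP-D3(BJ)/def2-SVP in the gas phase and a barrier is counted from the complex of the two partners. The saddle point has a single imaginary frequency of 265i cm-1, and the path runs in one stage. Within that mode, C7-C1 makes up 66% of the stretching of the two forming bonds in the imaginary mode, and N8-C3 makes up 34% of the stretching of the two forming bonds in the imaginary mode. Reaching this geometry asks for 7.9 kcal/mol of electronic energy to distort partner A into its transition-state shape at B3LYP-D3(BJ)/def2-SVP in the gas phase. Next comes 3.9 kcal/mol of electronic energy to distort partner B into its transition-state shape at B3LYP-D3(BJ)/def2-SVP in the gas phase. The two partners, held in these shapes, meet with an electronic interaction energy of -9.7 kcal/mol between the two distorted partners at the transition state at B3LYP-D3(BJ)/def2-SVP in the gas phase. The whole step carries a reaction energy that comes to -111.9 kcal/mol in electronic energy between the minima at the two ends of the path at ωB97M-V/def2-TZVP//B3LYP-D3(BJ)/def2-SVP in the gas phase. As for the height of the pass, one figure is a 2.2 kcal/mol barrier in electronic energy above the separated molecules at B3LYP-D3(BJ)/def2-SVP in the gas phase. The step then comes out with a 9.9 kcal/mol barrier in electronic energy above the complex of the two partners at ωB97M-V/def2-TZVP//B3LYP-D3(BJ)/def2-SVP in the gas phase. The blind forecast of 14.0 kcal/mol for the barrier in electronic energy above the complex of the two partners at ωB97M-V/def2-TZVP//B3LYP-D3(BJ)/def2-SVP in the gas phase lies 4.1 kcal/mol over the calculated value.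

The optimised saddle point shows a C7-C1 distance of 2.37 Å at the transition state. The forecast of 2.25 Å for C7-C1 is 0.12 Å shorter than the calculated value and counts as a hit. The other forming bond shows an N8-C3 distance of 2.48 Å. The forecast of 2.45 Å for N8-C3 is 0.03 Å shorter than the calculated value and counts as a hit. The path ends with a C7-C1 distance of 1.43 Å at the product end of the path and an N8-C3 distance of 1.37 Å.

How far the electrons have moved at the saddle point is a question for the bond orders, and the bond orders are of Wiberg's kind, in the IAO basis and the charges are IAO charges, at B3LYP-D3(BJ)/def2-SVP. The two new contacts have a C7-C1 bond order of 0.19 at the transition state and an N8-C3 bond order of 0.16. Among the bonds already drawn in the partners, the same structure has an N2-N8 bond order of 1.43, a C7-N2 bond order of 2.00 and a C1-C3 bond order of 2.63. Measured along the whole path, C7-C1 has made 15% of its change in bond order, and N8-C3 has made 13% of its change in bond order. The two forming bonds have made 14% of their change in bond order on average. C7-C1 and N8-C3 are about equally far along at the transition state. The blind forecast that the transition state would be early holds: the transition state is early.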